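`C[C:1]1(C)[O:4][CH:9]=[C:8]1C#N`

Two methyl groups sit on C1, and C1 is bonded to O4. A cyano group sits on C8, the neighbour of C1, and C9 carries a single hydrogen. The reactant is a four-membered ring of three carbons and one oxygen. C9 and C8 share its double bond. The step as drawn runs `C[C:1]1(C)[O:4][CH:9]=[C:8]1C#N>>C[C:1](C)=[C:8](C#N)[CH:9]=[O:4]`.

As drawn, from left to right, this step is a four-electron ring opening of a 2H-oxete.

One bond breaks, O4-C1. In the product, O4-C9 rises to a double bond, C8-C1 rises to a double bond, and C9-C8 drops to a single bond. The cyano group and the two methyl groups stay on their carbons.

By bond order is meant the Wiberg bond order in the IAO basis, by charge the IAO charge, at B3LYP-D3(BJ)/def2-SVP.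

What I want from the calculation is plain. How long has O4-C1 grown by the saddle point? Have the three other bonds moved along with it? Does O4 pick up charge as the bond stretches, and what happens on C1? How high is the climb, and where does the step end?

Start with the bond that has to go. The calculation takes it from an O4-C1 distance of 1.50 Å at the reactant end of the path to an O4-C1 distance of 2.10 Å at the transition state. In bond order, the optimised structure has O4-C1 with a bond order of 0.39, and O4-C1 stands at 59% of its change in bond order. Around the ring, the three other bonds come out as O4-C9 with a bond order of 1.47, C8-C1 with a bond order of 1.12 and C9-C8 with a bond order of 1.38.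

This is a central transition state.

Now the charges at the two ends of the breaking bond. The oxygen end shows O4 with a charge of -0.35 e at the reactant end of the path and O4 with a charge of -0.44 e at the transition state. The carbon end shows C1 with a charge of 0.27 e at the reactant end of the path and C1 with a charge of 0.30 e at the transition state.

That leaves the energies. For these, what follows is free energy (harmonic, 1 atm) at PBE0-D3(BJ)/def2-TZVP on geometries from B3LYP-D3(BJ)/def2-SVP in the gas phase wherever nothing else is named, with each barrier counted from the minimum at the reactant end of the path. The climb to the saddle point comes out as a barrier of 22.4 kcal/mol in free energy (harmonic, 1 atm) above the minimum at the reactant end of the path at PBE0-D3(BJ)/def2-TZVP//B3LYP-D3(BJ)/def2-SVP in the gas phase. The step closes with a reaction energy in free energy (harmonic, 1 atm) between the minima at the two ends of the path at PBE0-D3(BJ)/def2-TZVP//B3LYP-D3(BJ)/def2-SVP in the gas phase that comes to -20.8 kcal/mol.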